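A: Begin with what the forecaster could see. It had the drawn structures, `O=[C:6]1[CH2:7][CH2:2][CH2:5]1` on one side, `C=C` and `C=C=O` on the other. It had the list of bonds that change, the level and the medium. No length, no energy and no bond order from the calculation was open to it.

B: And the structures say what, read plainly?

A: The reactant is a ring of four carbons, and one of them, C6, carries the carbonyl oxygen. C6 is bonded to C5 and to C7, and C2 closes the ring between those two methylene groups. Two ring bonds are cut in the same step. C6-C5 breaks, and C7-C2 breaks. C6-C7 rises to a double bond and stays with the oxygen in one fragment. C2-C5 rises to a double bond in the other fragment.

B: Two breaking bonds in different surroundings. How did the forecaster treat them?

A: The forecaster reasoned that the carbonyl group would decide between them. It reasoned that C6 could take up the radical character that develops as C6-C5 stretches. The piece with the oxygen would then come to look like an acyl fragment on its way to the cumulated product. The forecaster therefore expected C6-C5 to stretch first and furthest.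

B: And C7-C2?

A: The forecaster mistook it for a plain bond between two methylene carbons that would have no neighbouring pi system to lean on, though it does have the carbonyl group next to C7. It was expected to trail and to be only partly broken at the saddle point. The forecaster thus expected C6-C5 to be the longer of the two there.

B: What of the height of the barrier?

A: The forecaster argued that a suprafacial fragmentation across four centres would need a twisted and stretched arrangement, so the cost should be high. It reasoned also that the carbonyl group would bring that cost below the one for a ring of four carbons with no substituent.

B: And the position of the saddle point along the path?

A: The forecaster judged that the energy demand of the reaction would push the saddle point toward the products. It expected one bond to be almost gone and the other still standing, so it guessed a central transition state.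

B: Then to the geometry. What does C6-C5 do between the reactant and the saddle point?

A: The optimised ring starts with a C6-C5 distance of 1.54 Å at the reactant end of the path, and the saddle point has a C6-C5 distance of 1.77 Å at the transition state. The forecast of 2.25 Å for C6-C5 is 0.48 Å longer than the calculated value.

B: The other bond, on the same footing?

A: In the calculation it goes from a C7-C2 distance of 1.56 Å at the reactant end of the path to a C7-C2 distance of 2.50 Å at the transition state. On this length, the forecast of 1.95 Å for C7-C2 is 0.55 Å shorter than the calculated value. The guess that C6-C5 would lead and be the longer breaking bond at the saddle point does not hold.

B: Lengths are one yardstick. How far have the bonds changed by another one?

A: A definition comes in here: by bond order is meant the Wiberg bond order in the IAO basis, by charge the IAO charge, at B3LYP-D3(BJ)/def2-SVP. On that scale, C6-C5 stands at 39% of its change in bond order at the transition state, while C7-C2 stands at 67% of its change in bond order. On average the two breaking bonds stand at 53% of their change in bond order.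

B: Where does that place the saddle point?

A: The blind forecast that the transition state would be central holds: the saddle point is central.

B: Now the energy. On what convention?

A: For the energies, what follows is electronic energy at M06-2X/def2-TZVP on geometries from B3LYP-D3(BJ)/def2-SVP in the gas phase wherever nothing else is named, with each barrier counted from the minimum at the reactant end of the path. The two fragments are reached with a 23.3 kcal/mol reaction energy in electronic energy between the minima at the two ends of the path at M06-2X/def2-TZVP//B3LYP-D3(BJ)/def2-SVP in the gas phase.

B: And the climb to the saddle point?

A: The ring of four reacting atoms is reached over a barrier in electronic energy above the minimum at the reactant end of the path at M06-2X/def2-TZVP//B3LYP-D3(BJ)/def2-SVP in the gas phase that comes to 55.1 kcal/mol. Set against that number, the blind forecast of 57.0 kcal/mol for the barrier in electronic energy above the minimum at the reactant end of the path at M06-2X/def2-TZVP//B3LYP-D3(BJ)/def2-SVP in the gas phase lies 1.9 kcal/mol over the calculated value and counts as a hit.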